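Start with what sits around the reacting atoms in the labelled adduct, `C[N+:5]([BH3-:7])=[C:8](C1OCCO1)C1OCCO1`. C8 carries two identical ring groups. Each of these groups is a five-membered ring with two oxygen atoms, joined through the carbon between them. What else is on C8? It has a double bond to N5, and N5 also bears a methyl group and B7. And on B7? Three hydrogens, one of them H7. As drawn, N5 has a formal positive charge and B7 a formal negative charge. With the same labels, the whole reaction is `C[N+:5]([BH3-:7])=[C:8](C1OCCO1)C1OCCO1>>C[N:5]([BH2:7])[CH:8](C1OCCO1)C1OCCO1`. As drawn, from left to right, this step is a hydride shift from boron to carbon in the Lewis adduct of a borane and an imine. The step starts from the Lewis adduct of the borane and the imine, and the B-N bond stays; the saddle point and the path are computed here for that adduct alone, in the gas phase. Which bonds change as drawn? B7-H7 breaks and H7-C8 forms, and in the same step C8-N5 drops to a single bond. What is new in the product? C8 now bears the former H7 and has four single bonds, to the former H7, N5 and the two ring groups. B7 has two hydrogens and no formal charge, and N5 has no formal charge either. In the steps of this class one molecule passes through the saddle point; either barrier is a height above the reactant at its lowest located minimum; energies, harmonic frequencies and geometries are from B3LYP-D3(BJ)/def2-SVP, gas phase. No vibration is ever at rest; what all of them keep at absolute zero is the zero-point energy, and its change enters the barrier. The electronic barrier of this step, 24.9 kcal/mol, becomes 23.5 kcal/mol with zero-point energy: the correction amounts to -1.4 kcal/mol. With 108 of the class's steps counted the median correction is -1.4 kcal/mol; four in five range from -1.7 kcal/mol to -0.9 kcal/mol; the step told here lies inside that range. To estimate a further step of this class, take 1.4 kcal/mol off its electronic barrier and expect to be within 0.5 kcal/mol, as for at least four in five counted steps. Applied here the rule yields 23.5 kcal/mol, the calculation 23.5 kcal/mol; that leaves 0.0 kcal/mol, which is inside the margin.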